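Groups at the reacting atoms first, in `[CH2:6]=[NH+:5][CH2-:8].CC(C)(C)O[C:9](C)=[CH2:4]>>CC(C)(C)O[C@@:9]1(C)[CH2:8][NH:5][CH2:6][CH2:4]1`. As drawn, from left to right, this step is a 1,3-dipolar cycloaddition of an azomethine ylide to an alkene. C6 and C8, the two ends of the ylide, are methylene carbons carrying hydrogens only, and N5 between them carries one hydrogen. As drawn, C6 is double-bonded to N5, with the formal plus charge on N5 and the formal minus charge on C8. The two ends of the alkene differ. C4 is a terminal methylene carbon, while C9 carries a methyl group and the oxygen of a tert-butoxy group, and has no hydrogen. Two bonds form: C6-C4 joins the methylene end of the alkene to the ylide, and C8-C9 joins the negatively charged ylide carbon to the substituted alkene carbon. C6-N5 drops to a single bond, and C4-C9 drops to a single bond. New in the product is a neutral five-membered ring of C9, C8, N5, C6 and C4, with both formal charges gone. C9 is now a stereocentre bearing the methyl group, the tert-butoxy oxygen, C8 and C4. Both barriers are electronic energies in the gas phase, counted from the separated molecules, on geometries from B3LYP-D3(BJ)/def2-SVP. From B3LYP-D3(BJ)/def2-SVP to ωB97M-V/def2-TZVP this step's barrier goes from 3.5 kcal/mol to 6.1 kcal/mol: by +2.6 kcal/mol. The median move among 170 steps of its class computed alike is +3.7 kcal/mol; eight of ten are found in the span from +2.4 kcal/mol to +5.0 kcal/mol: this step lies inside that span. What carries over to a next step computed alike is the barrier at B3LYP-D3(BJ)/def2-SVP plus the class's median, with an allowance of 1.3 kcal/mol, as an estimate of the barrier at ωB97M-V/def2-TZVP: eight of ten or more of the steps counted came within the allowance. Left as they are, this step's two barriers are 2.6 kcal/mol apart; the class's median added gives a sum of 7.2 kcal/mol, 1.1 kcal/mol away: within the allowance. This step is not among the 170 steps counted.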